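The chloro member, then the trifluoromethyl member: `Cl[CH2:8][C:6]([CH:2]=[N+:3]=[N-:7])=[O:9]>>[N:7]#[N:3].Cl[CH2:8][CH:2]=[C:6]=[O:9]` and `O=[C:6]([CH:2]=[N+:3]=[N-:7])[CH2:8]C(F)(F)F>>[N:7]#[N:3].O=[C:6]=[CH:2][CH2:8]C(F)(F)F`. Each of the two reactions drawn here, read from left to right, is a Wolff rearrangement.

Single change: the group on C8. In the chloro member that group is a chlorine atom; in the trifluoromethyl member it is a trifluoromethyl group, attached to C8 through its own carbon. The rest of the drawing is identical. Each reactant is a diazo ketone. C6 is the carbonyl carbon, double-bonded to O9 and joined to C2 and C8. C2 carries one hydrogen and the diazo unit, with N3 in the middle and N7 at the end. C8 is a methylene carbon. Both reactions change the same bonds: C2-N3 breaks, C8-C6 breaks, and C8-C2 forms. C8 shifts from C6 over to C2, taking its group along, and C6-C2 rises to a double bond and N3-N7 to a triple bond. So the changed group sits on an atom that loses one bond and gains another. N3 and N7 come off as dinitrogen. The other product is a ketene, with O9, C6 and C2 in a row joined by double bonds, and C8 hanging from C2 as a methylene side chain.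

A barrier means, for both members, the height above the reactant at its lowest located minimum; one set of geometries, from B3LYP-D3(BJ)/def2-SVP, serves both kinds of energy, and the harmonic frequencies come from there too; the barriers are given at B3LYP-D3(BJ)/def2-SVP, in the gas phase, all of them; which barrier is the lower is said only for gaps over 1.0 kcal/mol; the free energies are for 298.15 K, each molecule taken as an ideal gas at 1 atm.

In electronic energy one finds a barrier of 49.0 kcal/mol for the chloro member and of 47.7 kcal/mol for the trifluoromethyl member; the trifluoromethyl member's is the lower by 1.3 kcal/mol.

The barriers in free energy are 43.6 kcal/mol for the chloro member and 42.2 kcal/mol for the trifluoromethyl member, a gap of 1.4 kcal/mol with the trifluoromethyl member as the lower.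

The barriers move by -5.4 kcal/mol for the chloro member and by -5.5 kcal/mol for the trifluoromethyl member between electronic energy and free energy; taken as the trifluoromethyl member's barrier less the chloro member's, the gap is -1.3 kcal/mol in electronic energy and -1.4 kcal/mol in free energy, a move of 0.1 kcal/mol.

Across 65 counted pairs of 69 reactions in this class, a gap moves by 1.0 kcal/mol in the median where a barrier moves by 5.0 kcal/mol (sizes alone), and by 1.9 kcal/mol or less in eight pairs of ten; of the 24 pairs with a called gap in electronic energy the order is the same in free energy for 16, the other way round for 1 and too close to call for 7; the class's count takes in this pair too.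

Turning to a further pair of the class, the estimate of the gap in free energy is the gap in electronic energy, to within 1.9 kcal/mol in eight cases of ten; a barrier by itself moves by 5.0 kcal/mol in the median, at least twice as far as a gap (1.0 kcal/mol); how true the harmonic treatment is lies outside these numbers.

The gap of this pair moves by 0.1 kcal/mol, which lies within the 1.9 kcal/mol that covers eight cases of ten; and the order stands: the lower barrier is the trifluoromethyl member's in electronic energy and in free energy.

How often such an estimate holds was counted on some computed cases of the class; for further cases it may hold less often.

B3LYP-D3(BJ)/def2-SVP puts the electronic barriers too high: on the same geometries ωB97M-V/def2-TZVP gives 38.0 kcal/mol for the chloro member and 36.8 kcal/mol for the trifluoromethyl member.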